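Student: Can you walk me through what nitrous oxide does to this alkyne?

Tutor: Gladly, and we start from the drawing: `[N-:7]=[N+:1]=[O:8].CC(C)(C)OC[C:6]#[CH:4]>>CC(C)(C)OC[c:6]1[o:8][n:1][n:7][cH:4]1`. Take the alkyne. C4 is the terminal carbon and carries one hydrogen. C6 carries a methylene group, which is joined to the ether oxygen and through that oxygen to the tert-butyl group. So one carbon of the triple bond bears a hydrogen and the other bears the whole ether chain. Now take nitrous oxide, a chain of three atoms. N1 stands in the middle with a formal positive charge, N7 stands at one end with a formal negative charge, and O8 stands at the other end.

The step drawn here, read from left to right, is a 1,3-dipolar cycloaddition of nitrous oxide to an alkyne.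

Compare the two sides of the arrow. O8 ends up bonded to C6, and N7 ends up bonded to C4, so the two bonds that form are O8-C6 and N7-C4. The oxygen goes to the carbon with the ether chain, and the terminal nitrogen goes to the carbon with the hydrogen. The drawn product holds a five-membered ring. That ring also takes in O8-N1, N1-N7 and C6-C4, while the methylene group, the ether oxygen and the tert-butyl group stand outside it on C6. The hydrogen stays on C4.

Let us go along the path with those two bonds in view, and that takes numbers. Unless something else is named, barriers are counted from the complex of the two partners and given in electronic energy, in the gas phase, at B3LYP-D3(BJ)/def2-SVP. By bond order is meant the Wiberg bond order in the IAO basis, by charge the IAO charge. Look at O8 and C6, and at N7 and C4: the point at 2% of the stretch of the path in which the bonds change has an electronic energy at B3LYP-D3(BJ)/def2-SVP in the gas phase of 16.5 kcal/mol above the complex of the two partners, with 2.44 Å for O8-C6 (bond order 0.06), 2.37 Å for N7-C4 (0.08).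

How high is the barrier? The calculation finds a 26.2 kcal/mol barrier at B3LYP-D3(BJ)/def2-SVP in the gas phase, in electronic energy, above the complex of the two partners. Right beside it stands a 30.2 kcal/mol barrier at ωB97M-V/def2-TZVP//B3LYP-D3(BJ)/def2-SVP in the gas phase, in electronic energy, above the complex of the two partners.

Where does the transition state lie along the stretch? 32% of the stretch of the path in which the bonds change lies before the transition state. Early or late is judged here by the bond orders: on average the two forming bonds have come 26% of their way at the transition state (early under 40%, late over 60%), which makes it early; the place on the way, in per cent of the stretch, is a second measure. Along the path the bonds change in one stage.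

Now look again at O8 and C6, and at N7 and C4, past the transition state. The point at 74% of the stretch of the path in which the bonds change has an electronic energy at B3LYP-D3(BJ)/def2-SVP in the gas phase of 5.1 kcal/mol below the complex of the two partners, with 1.75 Å for O8-C6 (bond order 0.78), 1.53 Å for N7-C4 (1.02). At 74% of that stretch the path is not yet at its end: the energy there lies 37.8 kcal/mol above the minimum at the product end of the path. The step as drawn has a -42.9 kcal/mol reaction energy at B3LYP-D3(BJ)/def2-SVP in the gas phase, in electronic energy, between the minima at the two ends of the path.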